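Let us start with the drawing on the board: `C[n:7]1[n:8][n:9][c:1](-c2ccc(C(F)F)cc2)[n:3]1>>C[N-:7][N+:3]#[C:1]c1ccc(C(F)F)cc1.[N:8]#[N:9]`. The left-hand molecule holds a five-membered ring of four nitrogen atoms and one carbon atom. A methyl group sits on N7, and an aryl ring sits on C1, with a difluoromethyl group at the para position of that aryl ring. N8 and N9 are neighbours in the ring, and neither carries a substituent. On the right, N8 and N9 stand apart as a separate molecule, and N3 sits between N7 and C1 in an open chain. Reading the labels, C1-N9 breaks and N7-N8 breaks. C1-N3 is drawn as a triple bond on the right, and so is N8-N9.

As drawn, from left to right, this step is a loss of dinitrogen from a 2,5-disubstituted tetrazole to a nitrile imine.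

So we have questions to put on the board. How high is the saddle point of this step? From where do we count it? What happens to the number when we keep the geometries and change the level of theory? And where does the step end in energy?

We need a convention before any energy goes up. What follows is electronic energy at ωB97M-V/def2-TZVP on geometries from B3LYP-D3(BJ)/def2-SVP in the gas phase wherever nothing else is named, with each barrier counted from the reactant at its lowest located minimum. For our tetrazole the calculation finds a barrier in electronic energy above the reactant at its lowest located minimum at ωB97M-V/def2-TZVP//B3LYP-D3(BJ)/def2-SVP in the gas phase that comes to 52.2 kcal/mol.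

Now the starting point of the count. The path itself ends in a minimum on the reactant side, and we treat that minimum as a starting point of its own. Taken on those terms, the same saddle point carries a barrier in electronic energy above the minimum at the reactant end of the path at ωB97M-V/def2-TZVP//B3LYP-D3(BJ)/def2-SVP in the gas phase that comes to 52.3 kcal/mol.

Next we hold the structures still and let the level of theory vary. The barrier in electronic energy above the reactant at its lowest located minimum in the gas phase, always with the saddle point and the minima on both sides as optimised at B3LYP-D3(BJ)/def2-SVP, comes to 44.6 kcal/mol at B3LYP-D3(BJ)/def2-SVP, 40.3 kcal/mol at B3LYP-D3(BJ)/def2-TZVP, 51.2 kcal/mol at M06-2X/def2-TZVP, 53.9 kcal/mol at PBE0-D3(BJ)/def2-SVP and 52.2 kcal/mol at ωB97M-V/def2-TZVP.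

Let us take the shifts against the geometry's own level one at a time. Going from B3LYP-D3(BJ)/def2-SVP to B3LYP-D3(BJ)/def2-TZVP//B3LYP-D3(BJ)/def2-SVP, in electronic energy in the gas phase, lowers the barrier, counted from the reactant at its lowest located minimum, by 4.3 kcal/mol. In the same way, going from B3LYP-D3(BJ)/def2-SVP to M06-2X/def2-TZVP//B3LYP-D3(BJ)/def2-SVP, in electronic energy in the gas phase, raises the barrier, counted from the reactant at its lowest located minimum, by 6.6 kcal/mol. Likewise, going from B3LYP-D3(BJ)/def2-SVP to PBE0-D3(BJ)/def2-SVP//B3LYP-D3(BJ)/def2-SVP, in electronic energy in the gas phase, raises the barrier, counted from the reactant at its lowest located minimum, by 9.2 kcal/mol.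

Where does the step lead? The calculation gives a 25.6 kcal/mol reaction energy in electronic energy between the minima at the two ends of the path at B3LYP-D3(BJ)/def2-SVP in the gas phase. The step carries a 28.5 kcal/mol reaction energy in electronic energy between the minima at the two ends of the path at ωB97M-V/def2-TZVP//B3LYP-D3(BJ)/def2-SVP in the gas phase.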